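Start with what sits on the reacting atoms, as drawn: `CC(C)/[CH:3]=[S+:9]/[O-:5].CN(C)C(=O)[CH:6]=[CH2:2]>>CC(C)[C@H:3]1[S:9][O:5][C@H:6](C(=O)N(C)C)[CH2:2]1`. The step drawn here, read from left to right, is a 1,3-dipolar cycloaddition of a sulfine (a thiocarbonyl oxide) to an alkene.

What do you have on the left? In the sulfine, C3 carries an isopropyl group and one hydrogen, and a double bond joins it to S9. S9 bears the formal positive charge and is bonded to O5, which bears the formal negative charge. The sulfur therefore stands in the middle of the three reacting atoms, with a carbon at one end and an oxygen at the other. The second molecule is an alkene. Its C6 carries one hydrogen and a dimethylamide group, attached through the carbonyl carbon. Its C2 is a bare methylene end, with two hydrogens and no substituent.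

Which atom meets which? Read the labels across the arrow. C3 bonds to C2, the methylene end, and O5 bonds to C6, the carbon with the amide group. Two bonds form, then: C3-C2 and O5-C6. C3-S9 drops to a single bond, and C2-C6 drops to a single bond.

What is new in the product? A ring runs from C3 through S9, O5, C6 and C2 back to C3, and the formal charges on S9 and O5 are gone. C3 now bears the isopropyl group and C6 the amide group, each with its hydrogen, and both are drawn as stereocentres.

And the saddle point? This transition state is exo, with the amide carbonyl group s-cis to the reacting C2-C6 double bond, and its reacting atoms form a ring of five atoms.

Gas phase, electronic energies, barriers from the complex of the two partners; the geometries come from B3LYP-D3(BJ)/def2-SVP. The two molecules first bind to a complex that lies 12.9 kcal/mol below them at B3LYP-D3(BJ)/def2-SVP; from the separated molecules the saddle point stands at 1.2 kcal/mol: the barriers here count from the complex, where the climb starts. The depth of the complex is no sharp number here: in a double-zeta basis close partners borrow each other's basis functions, and that lowers both the complex and the transition state by a few kcal/mol against the separated molecules. At B3LYP-D3(BJ)/def2-SVP this step's barrier is 14.1 kcal/mol, at B3LYP-D3(BJ)/def2-TZVP 19.6 kcal/mol: a move by +5.5 kcal/mol. Its class, 450 steps computed alike, has a median of +5.7 kcal/mol for that change, with eight of ten from +4.5 kcal/mol to +6.9 kcal/mol: this step lies inside that span. For a next step of this class computed alike: add the class's median to the barrier at B3LYP-D3(BJ)/def2-SVP and allow for 1.2 kcal/mol: in eight of ten or more of these steps the sum lay that near the barrier at B3LYP-D3(BJ)/def2-TZVP. On this step itself 14.1 kcal/mol with the median added gives 19.8 kcal/mol, 0.2 kcal/mol from the 19.6 kcal/mol at B3LYP-D3(BJ)/def2-TZVP: within that allowance; taken as it is, the barrier at B3LYP-D3(BJ)/def2-SVP misses that at B3LYP-D3(BJ)/def2-TZVP by 5.5 kcal/mol; this step is one of the 450 steps counted.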